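`C[Si:6](C)(C)[O:9]/[CH:3]=[CH:4]\[CH:5]=[N:1]\c1ccoc1`

A trimethylsilyl group sits on O9, and O9 sits on C3 at one end of a chain of three carbons. At the other end, C5 is double-bonded to N1, and N1 bears a furan ring. The reaction as drawn is `C[Si:6](C)(C)[O:9]/[CH:3]=[CH:4]\[CH:5]=[N:1]\c1ccoc1>>C[Si:6](C)(C)[N:1](c1ccoc1)/[CH:5]=[CH:4]\[CH:3]=[O:9]`. As drawn, from left to right, this step is a 1,5-shift of a silyl group from oxygen to nitrogen. N1-Si6 forms and O9-Si6 breaks. C3-O9 rises to a double bond and N1-C5 drops to a single bond; C5-C4 rises to a double bond and C4-C3 drops to a single bond.

The forecaster pictured silicon passing through a five-coordinate state bound partly to both O9 and N1. It reasoned that silicon tolerates such arrangements well. The chain would first have to adopt a folded all-cis shape that brings N1 near the silicon, at some cost above the extended lowest minimum. The forecaster judged that these two features would set the forward barrier. The forecaster argued that a silicon-oxygen bond is stronger than a silicon-nitrogen bond, so the shift should be intrinsically uphill. The new carbon-oxygen double bond and the delocalisation of the nitrogen lone pair toward the carbonyl were expected to compensate in part. The furan ring should compete for that lone pair. The forecaster concluded that the product would lie above the reactant.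

For the numbers, unless something else is named, an energy here is an electronic energy at ωB97M-V/def2-TZVP on geometries from B3LYP-D3(BJ)/def2-SVP in the gas phase, and a barrier is counted from the reactant at its lowest located minimum. The calculation finds a 12.6 kcal/mol barrier in electronic energy above the reactant at its lowest located minimum at ωB97M-V/def2-TZVP//B3LYP-D3(BJ)/def2-SVP in the gas phase. The blind forecast of 27.0 kcal/mol for the barrier in electronic energy above the reactant at its lowest located minimum at ωB97M-V/def2-TZVP//B3LYP-D3(BJ)/def2-SVP in the gas phase came out 14.4 kcal/mol too high.

Zero-point energy is the vibrational energy that a molecule retains even in its lowest vibrational state. With it, the step has a 13.3 kcal/mol barrier in electronic energy with zero-point energy above the reactant at its lowest located minimum at ωB97M-V/def2-TZVP//B3LYP-D3(BJ)/def2-SVP in the gas phase. Enthalpy comes next, with a 12.3 kcal/mol barrier in enthalpy above the reactant at its lowest located minimum at ωB97M-V/def2-TZVP//B3LYP-D3(BJ)/def2-SVP in the gas phase. The harmonic treatment of free energy brings a 15.8 kcal/mol barrier in free energy (harmonic, 1 atm) above the reactant at its lowest located minimum at ωB97M-V/def2-TZVP//B3LYP-D3(BJ)/def2-SVP in the gas phase. Going from electronic energy to free energy (harmonic, 1 atm) at B3LYP-D3(BJ)/def2-SVP in the gas phase raises the barrier, counted from the reactant at its lowest located minimum, by 3.2 kcal/mol. The low modes after Grimme bring a 14.9 kcal/mol barrier in free energy (low modes after Grimme, 1 atm) above the reactant at its lowest located minimum at ωB97M-V/def2-TZVP//B3LYP-D3(BJ)/def2-SVP in the gas phase. Going from electronic energy to free energy (low modes after Grimme, 1 atm) at B3LYP-D3(BJ)/def2-SVP in the gas phase raises the barrier, counted from the reactant at its lowest located minimum, by 2.3 kcal/mol. The other standard state appears in a 15.8 kcal/mol barrier in free energy (harmonic, 1 M) above the reactant at its lowest located minimum at ωB97M-V/def2-TZVP//B3LYP-D3(BJ)/def2-SVP in the gas phase, and beside it stands a 14.9 kcal/mol barrier in free energy (low modes after Grimme, 1 M) above the reactant at its lowest located minimum at ωB97M-V/def2-TZVP//B3LYP-D3(BJ)/def2-SVP in the gas phase.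

The count can also begin at the end of the path itself, and from there the step has a 12.6 kcal/mol barrier in electronic energy above the minimum at the reactant end of the path at ωB97M-V/def2-TZVP//B3LYP-D3(BJ)/def2-SVP in the gas phase.

The step ends at the silyl group on N1. It has a reaction energy of 3.7 kcal/mol in electronic energy between the minima at the two ends of the path at ωB97M-V/def2-TZVP//B3LYP-D3(BJ)/def2-SVP in the gas phase. It also has a reaction energy of 3.7 kcal/mol in electronic energy between the separate, relaxed molecules of the two sides at ωB97M-V/def2-TZVP//B3LYP-D3(BJ)/def2-SVP in the gas phase. The calculation shows a reaction energy of 2.7 kcal/mol in electronic energy between the minima at the two ends of the path at B3LYP-D3(BJ)/def2-SVP in the gas phase. The blind forecast of 7.0 kcal/mol for the reaction energy in electronic energy between the separate, relaxed molecules of the two sides at ωB97M-V/def2-TZVP//B3LYP-D3(BJ)/def2-SVP in the gas phase came out 3.3 kcal/mol too high.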